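The forecaster thought of a carbon-centred dipole inserting into a carbon-hydrogen bond of the alcohol. As drawn, partner A is `C[C-:1](C)/[NH+:9]=[N:7]\N`, which bears C1, N7 and N9, and partner B is `[CH3:2]O`, which bears C2 and H2. In partner A the formally negative C1 carries two methyl groups and is joined to the formally positive N9. N9 is drawn with a double bond to N7, and N7 bears the terminal amino group. In partner B the carbon C2 carries the hydroxyl group and H2. The whole change is `C[C-:1](C)/[NH+:9]=[N:7]\N.O[CH3:2]>>C[C:1](C)([NH:9][NH:7]N)[CH2:2]O`. C1-C2 forms, N7-H2 forms, and C2-H2 breaks.

The forecaster reasoned that the negative charge of C1 would spread toward N7, so that C1 should act as the nucleophile and N7 as the base. It reasoned that the hydroxyl group should make the hydrogens on C2 slightly hydridic, and that H2 would leave with its electron pair while C1 bonds to the carbon left behind. The forecaster pictured a cyclic arrangement of the reacting atoms that would be comfortable in geometry but demanding in electrons. To the forecaster, an attack of a doubly methylated carbanion on an unactivated saturated carbon should be slow, and the hydroxyl group was expected to help only slightly. A high barrier was therefore expected. The forecaster judged the neutral product to be the more stable side, so the saddle point should not come late. It expected the carbon-carbon distance to be still long there. The breaking bond to hydrogen was expected to be stretched but not yet broken. The forecaster concluded that the saddle point would lie in the central region.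

The geometry of the optimised saddle point comes before any energy. The new carbon-carbon contact appears as C1-C2 measuring 2.69 Å at the transition state, against C1-C2 measuring 1.55 Å at the product end of the path. On this distance, the blind forecast of 2.25 Å for C1-C2 at the transition state is 0.44 Å shorter than the calculated value. The bond that methanol gives up is found as C2-H2 measuring 1.44 Å, having started as C2-H2 measuring 1.11 Å at the reactant end of the path. The blind forecast of 1.35 Å for C2-H2 at the transition state is 0.09 Å shorter than the calculated value and counts as a hit. The hydrogen's new bond shows N7-H2 measuring 1.23 Å and ends as N7-H2 measuring 1.03 Å at the product end of the path. The vibrational analysis yields a single imaginary frequency of 1191i cm-1; in that motion C2-H2 makes up 52% of the stretching of the three forming and breaking bonds in the imaginary mode, N7-H2 makes up 48% of the stretching of the three forming and breaking bonds in the imaginary mode, and C1-C2 makes up 0% of the stretching of the three forming and breaking bonds in the imaginary mode.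

How far has each bond come? For what comes next, by bond order is meant the Wiberg bond order in the IAO basis, by charge the IAO charge, at B3LYP-D3(BJ)/def2-SVP. In the calculation, C1-C2 stands at 31% of its change in bond order at the transition state, while N7-H2 stands at 56% of its change in bond order and C2-H2 stands at 55% of its change in bond order. The link between C1 and N9 keeps a C1-N9 bond order of 1.31. Over the set, the three forming and breaking bonds have made 47% of their change in bond order on average. Regarding the place of the saddle point on the path, the blind forecast that the transition state would be central holds: the saddle point is central.

The energies remain. By convention, the level is ωB97M-V/def2-TZVP//B3LYP-D3(BJ)/def2-SVP in the gas phase and the energies are given in electronic energy, unless something else is named; a barrier is counted from the separated molecules. Splitting the climb between the two molecules, the calculation finds that the 36.5 kcal/mol of electronic energy to distort partner A, the 33.3 kcal/mol of electronic energy to distort partner B and the electronic interaction energy of -36.7 kcal/mol between them add up to the barrier of 33.1 kcal/mol in electronic energy above the separated molecules at B3LYP-D3(BJ)/def2-SVP in the gas phase. The refined single-point energy puts the saddle point at a 38.2 kcal/mol barrier in electronic energy above the separated molecules at ωB97M-V/def2-TZVP//B3LYP-D3(BJ)/def2-SVP in the gas phase. For the height of the climb, the blind forecast of 38.0 kcal/mol for the barrier in electronic energy above the separated molecules at ωB97M-V/def2-TZVP//B3LYP-D3(BJ)/def2-SVP in the gas phase lies 0.2 kcal/mol under the calculated value and counts as a hit.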